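`Cc1cc(S(N)(=O)=O)c[c:2]([NH:3][C:1]([CH2:4][n:5]2cnc(C#N)n2)=[O:6])c1C`

The moving part is the bond C1-N3 in `Cc1cc(S(N)(=O)=O)c[c:2]([NH:3][C:1]([CH2:4][n:5]2cnc(C#N)n2)=[O:6])c1C`. The motion is a turn around the carbon-nitrogen bond in an N-aryl amide. At one end of that bond, C1 carries O6 and the methylene carbon C4, which leads to N5 of a triazole ring bearing a cyano group. At the other end, N3 carries H3 and C2 of a benzene ring, with a methyl group on the ring carbon beside C2, a second methyl group on the next ring carbon, and a sulfonamide group further round. Behind both energies and geometries stands OrbMol v2, which is a neural network potential.

A forecaster was given a note on the starting form, the drawing and the kind of step, and no number. The forecaster reasoned that turning C1-N3 would break the overlap between the nitrogen lone pair and the carbonyl, and that N3 would pucker and the axis stretch at the saddle. The methyl group beside C2 was taken to turn the ring out of the amide plane, and the sulfonamide to pull electrons from that ring, both supposedly limiting its competition for the lone pair (a mistake for the sulfonamide, since a ring poorer in electrons competes more strongly), while the electron-poor triazolyl methylene was thought to make C1 more electrophilic and strengthen the amide resonance a little. Together these factors placed the barrier near the upper end for anilides, though still below that of simple alkyl amides, because a secondary nitrogen bearing an aryl group has a less demanding ground state. The start was read as the usual arrangement, with C2 on the oxygen side and H3 facing the methylene, where H3 could make a weak contact with the neighbouring triazole nitrogen and the amide dipole sat comfortably relative to the ring. The end was judged to push the bulky aryl group against the methylene and its triazole and to lose that contact. The forecaster allowed that the ring could ease the clash by standing perpendicular, yet still placed the end clearly higher.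

OrbMol v2 was trained to match ωB97M-V in def2-TZVPD. The path it traces joins two minima through one saddle point. C2 and H3 trade places: C2 is on the side of O6 in the form it leaves, H3 in the form it reaches. The zero is the starting minimum, in gas-phase electronic energy, save where noted. The step crosses a saddle point 14.8 kcal/mol above the start in electronic energy. One initial conformer underlies the barrier. The guess for the barrier in electronic energy, 17.0 kcal/mol, ended up 2.2 kcal/mol too high. The thermal treatment of the same points gives a free energy barrier of 14.4 kcal/mol at 298 K and one atmosphere (low modes after Grimme). Counted from the start, the final form is 3.2 kcal/mol higher in electronic energy. On the end minus the start in electronic energy the forecaster named 4.5 kcal/mol, which is 1.3 kcal/mol too high. In free energy at 298 K, end minus start is 3.5 kcal/mol. The same saddle point costs 11.6 kcal/mol in electronic energy for the reverse step.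

The geometry of the turn is best read from the bond itself outward. C1-N3 comes to 1.44 Å in the transition state, against 1.36 Å in the form it leaves and 1.38 Å in the form it reaches. For the axis at the saddle point the guess, 1.44 Å, equals what was computed. In the form it leaves the angle sum at N3 is 359°, at the saddle point about 340°, in the form it reaches 357°. The dihedral angle O6-C1-N3-H3 moves from about -175° in the form it leaves to 73° in the transition state and to about 5° in the form it reaches. The torsion O6-C1-N3-C2 moves from about -5° in the form it leaves to -60° in the transition structure and to about -155° in the form it reaches. At the transition state both groups on N3 lean toward O6, one on each face of the carbonyl plane. C2-N3 turns as well on the way. The group joined through C1-C4 turns as well. The torsion N3-C1-C4-N5 runs from about 150° in the form it leaves to 177° in the transition structure and to about -140° in the form it reaches. Only one of the two paths over the top was calculated.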